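Let us begin with what the forecaster could see: the structures, the bonds that change, the level, the medium and the question. The numbers of the calculation stayed out of its view, so we put on the board only what it had. The step as drawn is `C[C:2]([O:9][CH2:8][C:5](c1cccc(Cl)c1)=[CH2:6])=[S:4]>>C[C:2](=[O:9])[S:4][CH2:6][C:5](c1cccc(Cl)c1)=[CH2:8]`. As drawn, from left to right, this step is a concerted [3,3] rearrangement of an O-allylic thiono compound to the S-allylic thiolo compound.

Let us read the drawing together. C2 carries a methyl group, a double bond to S4 and a single bond to O9. On the far side of O9 stands the methylene C8, joined to C5. C5 bears the chlorophenyl group and a double bond to the terminal methylene C6. As drawn, O9-C8 breaks and S4-C6 forms. C2-O9 rises to a double bond and S4-C2 drops to a single bond. Along the other chain, C8-C5 rises to a double bond and C5-C6 drops to a single bond.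

From these structures the forecaster reasoned that the carbon-oxygen double bond gained should outweigh the carbon-sulfur double bond lost. It expected a strong driving force. The forecaster concluded that such a driving force should put the saddle point early. It expected only a partial stretch in the breaking O9-C8. It expected the forming S4-C6 to be still long because sulfur is large and little progress should be needed. The forecaster reasoned that the conjugating aryl group and the favourable chair should keep the barrier on the low side.

Now we go to the calculation. The saddle point has a single imaginary frequency of 448i cm-1, and the path runs in one stage. At this saddle point the reacting atoms form a ring of six atoms, a chair.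

We take the breaking bond next, with O9-C8 measuring 1.44 Å at the reactant end of the path and O9-C8 measuring 1.89 Å at the transition state. The forecast of 2.05 Å for O9-C8 came out 0.16 Å too long. For the forming bond we have S4-C6 measuring 1.84 Å at the product end of the path and S4-C6 measuring 2.58 Å at the transition state. The forecast of 2.55 Å for S4-C6 came out 0.03 Å too short, which counts as a hit.

How far have the bonds come? The bond orders are of Wiberg's kind, in the IAO basis and the charges are IAO charges, at B3LYP-D3(BJ)/def2-SVP. The saddle point has O9-C8 with a bond order of 0.44 at the transition state and S4-C6 with a bond order of 0.30. Around C2 we find C2-O9 with a bond order of 1.41 and S4-C2 with a bond order of 1.44. Around C5 we find C8-C5 with a bond order of 1.31 and C5-C6 with a bond order of 1.52. Oxygen carries -0.30 e on O9 at the reactant end of the path and -0.40 e on O9 at the transition state. Sulfur carries -0.18 e on S4 at the reactant end of the path and -0.14 e on S4 at the transition state. Looking at the motion across the saddle point, O9-C8 makes up 80% of the stretching of the two forming and breaking bonds in the imaginary mode, and S4-C6 makes up 20% of the stretching of the two forming and breaking bonds in the imaginary mode. O9-C8 stands at 51% of its change in bond order at the transition state, and S4-C6 stands at 30% of its change in bond order. At the transition state, S4-C6 is less advanced than O9-C8. On average the two forming and breaking bonds stand at 40% of their change in bond order at the transition state, and the calculation adds a synchronicity of 0.75 at the transition state. The blind forecast that the transition state would be early does not hold: the transition state is central.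

We turn to the energies. Energies are given in electronic energy at PBE0-D3(BJ)/def2-SVP//B3LYP-D3(BJ)/def2-SVP in the gas phase, unless something else is named, and a barrier is counted from the reactant at its lowest located minimum. Across the step we get a reaction energy of -13.6 kcal/mol in electronic energy between the separate, relaxed molecules of the two sides at PBE0-D3(BJ)/def2-SVP//B3LYP-D3(BJ)/def2-SVP in the gas phase. What does a surrounding medium do to the climb? Going from the gas phase to a conductor-like polarizable continuum model of toluene at B3LYP-D3(BJ)/def2-SVP, in electronic energy, lowers the barrier, counted from the reactant at its lowest located minimum, by 1.5 kcal/mol. Going from the gas phase to a conductor-like polarizable continuum model of acetonitrile at B3LYP-D3(BJ)/def2-SVP, in electronic energy, lowers the barrier, counted from the reactant at its lowest located minimum, by 2.8 kcal/mol. Now we come to the height of the climb itself, level by level. With the saddle point and the minima on both sides kept as optimised at B3LYP-D3(BJ)/def2-SVP, the barrier in electronic energy above the reactant at its lowest located minimum in the gas phase comes to 29.1 kcal/mol at B3LYP-D3(BJ)/def2-SVP, 34.8 kcal/mol at M06-2X/6-31G(d), 32.4 kcal/mol at ωB97X-D/6-311+G(d,p), 33.2 kcal/mol at ωB97X-D/def2-TZVP and 31.9 kcal/mol at PBE0-D3(BJ)/def2-SVP. The blind forecast of 26.0 kcal/mol for the barrier in electronic energy above the reactant at its lowest located minimum at PBE0-D3(BJ)/def2-SVP//B3LYP-D3(BJ)/def2-SVP in the gas phase came out 5.9 kcal/mol too low.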